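`CC(=O)[C:2]#[N+:1][O-:6].CC(=O)[C:7]#[CH:9]`

Take the ring of five atoms in which the bonds change at the saddle point: C2, N1 and O6 from one molecule, C7 and C9 from the other. The reaction as drawn runs `CC(=O)[C:2]#[N+:1][O-:6].CC(=O)[C:7]#[CH:9]>>CC(=O)[c:2]1[n:1][o:6][cH:9][c:7]1C(C)=O`. What do you have on the left? One molecule, `CC(=O)[C:2]#[N+:1][O-:6]`, is a nitrile oxide: C2 bears an acetyl group and a triple bond to N1, N1 carries a formal positive charge, and O6, singly bonded to N1, carries a formal negative charge. The other, `[CH:9]#[C:7]C(C)=O`, is an alkyne: C7 bears an acetyl group, C9 bears a hydrogen, and a triple bond joins the two. What must happen to reach the right side? The chain of C2, N1 and O6 has two ends, C2 and O6, and the alkyne has two ends, C7 and C9. Which end meets which? You read that off the product, `CC(=O)[c:7]1[cH:9][o:6][n:1][c:2]1C(C)=O`: C2 is bonded to C7, and O6 is bonded to C9. Two bonds form, C2-C7 and O6-C9, and no bond breaks as drawn. The triple bonds C2-N1 and C7-C9 end as ring bonds of the isoxazole, and N1 and O6 stay bonded to each other. The formal charges on N1 and O6 are gone in the product. The product ring, as drawn, has five members: C2, N1, O6, C9 and C7. Where do the acetyl groups stand now? On C2 and C7, two neighbouring ring atoms, and the one ring hydrogen stands on C9. Neither acetyl group takes part: its atoms carry no labels, and no bond of theirs changes. How high is the barrier to this step? Each number in a solvent rests on single points at the gas-phase geometries, in electronic energy at B3LYP-D3(BJ)/def2-SVP, and is set against the gas phase; the barrier is counted from the complex of the two partners; up to 0.5 kcal/mol counts as about the same. The calculation finds a barrier of 15.0 kcal/mol in the gas phase. In the conductor-like model acetonitrile lowers the barrier by 1.4 kcal/mol and toluene lowers it by 0.7 kcal/mol. In SMD acetonitrile lowers the barrier by 1.3 kcal/mol and toluene lowers it by 0.4 kcal/mol: the second counts as about the same as in the gas phase. For each solvent the two continuum models, the conductor-like one and SMD, give barriers within 0.5 kcal/mol of each other. By charge is meant the IAO charge. The labelled atoms are C2, N1 and O6 of the nitrile oxide and C7 and C9 of the alkyne; at them C2-C7 and O6-C9 form, and the triple bonds C2-N1 and C7-C9 become ring bonds. The labelled atoms bear 0.20 e less charge, whatever its sign, at the transition state than at the reactant end of the path. Of every 100 steps computed alike whose labelled atoms bear over 0.10 e less charge, signs aside, at the transition state, acetonitrile in the conductor-like model lowers the barrier in 31, leaves it about the same in 35 and raises it in 34: this step is one of the 31 with the lower barrier; in SMD acetonitrile lowers this step's barrier.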